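`C[C:8](=O)[CH:5](C)/[C:6](C)=[CH:1]\C`

Two bonds have to be made, C5-C1 and C8-C6, and one has to be broken, C5-C8, in `C[C:8](=O)[CH:5](C)/[C:6](C)=[CH:1]\C>>C[C:8](=O)[C:6]1(C)[CH:1](C)[CH:5]1C`. Steps of two public data sets, computed anew, with the same pattern of forming, breaking and order-changing bonds between the same elements make up its class.

The starting material is an open-chain ketone with a carbon-carbon double bond in its chain, and C5 stands between the carbonyl carbon and that double bond. C8 is the carbonyl carbon: it bears the oxygen and a methyl group, and its remaining bond goes to C5. C5 carries one hydrogen and one methyl group, and it is also joined to C6. C6 is the alkene carbon next to C5; it bears a methyl group and no hydrogen. C1 is the other alkene carbon, with one hydrogen and one methyl group. The molecule holds no ring and no formal charge.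

C5-C8 breaks and C8-C6 forms, which moves the acetyl group, C8 with its oxygen and its methyl group, from C5 onto C6. In the same step C5-C1 forms and C6-C1 drops to a single bond. C5 and C6 stay joined throughout. No hydrogen changes its carbon, and each of the four methyl groups stays on the carbon that bears it. At the saddle point the reacting atoms C1, C5, C6 and C8 form a ring of four atoms.

The product is new in its three-membered carbon ring of C1, C5 and C6. C6 now bears the acetyl group and a methyl group, and C1 and C5 each bear one hydrogen and one methyl group.

Gas phase, electronic energies, barriers from the minimum at the reactant end of the path; the geometries come from B3LYP-D3(BJ)/def2-SVP. +0.1 kcal/mol: by so much this step's barrier moves from B3LYP/def2-SVP, 81.3 kcal/mol, to B3LYP-D3(BJ)/def2-SVP, 81.4 kcal/mol. The class's own record, 256 steps computed alike: a median move of -0.5 kcal/mol, eight of ten from -1.8 kcal/mol to +0.2 kcal/mol: this step lies inside that span. A small median move, -0.5 kcal/mol: what counts on a next step of this class computed alike is the allowance, 1.3 kcal/mol around the barrier at B3LYP/def2-SVP with the median added: it held in eight of ten or more of these steps. For this step too the sum came within the allowance: 80.8 kcal/mol, 0.6 kcal/mol from its barrier at B3LYP-D3(BJ)/def2-SVP; without the median added the miss is 0.1 kcal/mol; this step is one of the 256 steps counted.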